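I look at the drawing and read the groups: `O=[C:7]1[CH:9]=[C:8](c2ccccc2)[C@@H:4]1Cl>>O=[C:7]=[CH:9]/[C:8](c1ccccc1)=[CH:4]\Cl`. C7 is the carbonyl carbon. C4 holds the chlorine and one hydrogen, and C4 is bonded to C7. The phenyl group sits on C8, and C9 carries one hydrogen. The reactant has a four-membered ring.

I settle the bonds now. C7-C4 breaks. C7-C9 rises to a double bond. C8-C4 rises to a double bond. C9-C8 drops to a single bond.

The step drawn here, read from left to right, is an electrocyclic ring opening of a cyclobutenone to a vinylketene.

Next come the expectations from the structures alone. The forecaster reasoned that opening the four-membered ring would drive the step. It expected the phenyl group on C8 to stabilise the new conjugated chain. The forecaster pictured the chlorine on C4 turning inward during the twist. The forecaster mistakenly took lone-pair donation toward the ketene terminus to support that inward turn (a lone-pair donor such as chlorine in fact favours turning outward), so it expected the saddle point to pay no heavy penalty. The forecaster expected a barrier somewhat below that of an unsubstituted cyclobutenone. The forecaster argued that opening the ring would be set against the cost of a cumulated ketene. It expected the phenyl conjugation to help the open form. It expected the vinylketene to lie uphill of the cyclobutenone.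

Now I need numbers, and I fix the convention: energies are given in electronic energy at ωB97M-V/def2-TZVP//B3LYP-D3(BJ)/def2-SVP in the gas phase, unless something else is named, and a barrier is counted from the reactant at its lowest located minimum. The climb to the saddle point comes out as a 34.5 kcal/mol barrier in electronic energy above the reactant at its lowest located minimum at ωB97M-V/def2-TZVP//B3LYP-D3(BJ)/def2-SVP in the gas phase.

The blind forecast of 27.0 kcal/mol for the barrier in electronic energy above the reactant at its lowest located minimum at ωB97M-V/def2-TZVP//B3LYP-D3(BJ)/def2-SVP in the gas phase was 7.5 kcal/mol too low.

I go on kind by kind and commit to each one. With zero-point energy included, I have a 32.8 kcal/mol barrier in electronic energy with zero-point energy above the reactant at its lowest located minimum at ωB97M-V/def2-TZVP//B3LYP-D3(BJ)/def2-SVP in the gas phase. Enthalpy comes next, as a 32.8 kcal/mol barrier in enthalpy above the reactant at its lowest located minimum at ωB97M-V/def2-TZVP//B3LYP-D3(BJ)/def2-SVP in the gas phase. Free energy gives a 32.7 kcal/mol barrier in free energy (harmonic, 1 atm) above the reactant at its lowest located minimum at ωB97M-V/def2-TZVP//B3LYP-D3(BJ)/def2-SVP in the gas phase.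

The treatment of low modes after Grimme gives each vibration an entropy between that of a harmonic oscillator and that of a free rotor, closer to the rotor the softer the vibration, and it leaves zero-point energy and enthalpy harmonic. Applying it, I get a 32.7 kcal/mol barrier in free energy (low modes after Grimme, 1 atm) above the reactant at its lowest located minimum at ωB97M-V/def2-TZVP//B3LYP-D3(BJ)/def2-SVP in the gas phase. Switching the standard state with harmonic modes gives a 32.7 kcal/mol barrier in free energy (harmonic, 1 M) above the reactant at its lowest located minimum at ωB97M-V/def2-TZVP//B3LYP-D3(BJ)/def2-SVP in the gas phase. Applying both gives a 32.7 kcal/mol barrier in free energy (low modes after Grimme, 1 M) above the reactant at its lowest located minimum at ωB97M-V/def2-TZVP//B3LYP-D3(BJ)/def2-SVP in the gas phase.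

Where does the count start? The minimum at the reactant end of the path is a starting point of its own, and from it I read a 34.5 kcal/mol barrier in electronic energy above the minimum at the reactant end of the path at ωB97M-V/def2-TZVP//B3LYP-D3(BJ)/def2-SVP in the gas phase.

Now I turn to where the step leads, the vinylketene `O=C=C/C(=C\Cl)c1ccccc1`. The path ends with a 1.0 kcal/mol reaction energy in electronic energy between the minima at the two ends of the path at ωB97M-V/def2-TZVP//B3LYP-D3(BJ)/def2-SVP in the gas phase. The relaxed molecules show a 1.1 kcal/mol reaction energy in electronic energy between the separate, relaxed molecules of the two sides at ωB97M-V/def2-TZVP//B3LYP-D3(BJ)/def2-SVP in the gas phase. I also have a -0.4 kcal/mol reaction energy in electronic energy between the minima at the two ends of the path at B3LYP-D3(BJ)/def2-SVP in the gas phase.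

The blind forecast of 4.0 kcal/mol for the reaction energy in electronic energy between the separate, relaxed molecules of the two sides at ωB97M-V/def2-TZVP//B3LYP-D3(BJ)/def2-SVP in the gas phase was 2.9 kcal/mol too high.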